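An opening look at `CO[B:1](OC)[CH2:9][C:2](c1cccc(C#N)c1)=[O:3]>>CO[B:1](OC)[O:3][C:2](c1cccc(C#N)c1)=[CH2:9]` settles on boron, which is bound to C9 on the left and to O3 on the right. The step drawn here, read from left to right, is a 1,3-shift of boron from carbon to oxygen in an alpha-boryl ketone. B1 keeps its two methoxy groups on both sides of the arrow, and C2 keeps its phenyl ring with the cyano group in the meta position. C9 is a methylene carbon with no neighbours beyond boron and C2. The drawing asks for two changes at boron: B1-O3 forms and B1-C9 breaks. It also rearranges the frame between them: C2-O3 drops to a single bond, and C9-C2 rises to a double bond.

From these structures the forecaster pictured a cyclic transition state holding B1, C9, C2 and O3. It pictured boron sliding from C9 toward O3 while the lone pair of the carbonyl oxygen captured the empty orbital on boron. The forecaster reasoned that trading a boron-carbon bond for a much stronger boron-oxygen bond would make the step clearly downhill. The two methoxy groups were thought to donate into the empty orbital on boron, and that donation should weaken the initial contact between O3 and B1. The forecaster concluded that this damping of Lewis acidity would raise the barrier above that of a boron bearing only alkyl groups. The aryl ring with its meta cyano group was thought to help slightly by stabilising the developing enolate character. From this balance the forecaster inferred a figure for the barrier. The forecaster reasoned that the transition state should be early, because the step was expected to release energy and the carbonyl lone pair was thought to point toward boron already. At that point B1-C9 should have begun to stretch, and B1-O3 should remain considerably longer than a normal boron-oxygen single bond.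

One convention covers the energies that come next: barriers are counted from the minimum at the reactant end of the path; unless something else is named they are given in free energy (low modes after Grimme, 1 M), in the gas phase, at ωB97M-V/def2-TZVP//B3LYP-D3(BJ)/def2-SVP. The path has a single stage. The overall balance of the step is a -9.0 kcal/mol reaction energy in free energy (low modes after Grimme, 1 M) between the minima at the two ends of the path at ωB97M-V/def2-TZVP//B3LYP-D3(BJ)/def2-SVP in the gas phase. The climb to the saddle point comes out as a 26.4 kcal/mol barrier in free energy (low modes after Grimme, 1 M) above the minimum at the reactant end of the path at ωB97M-V/def2-TZVP//B3LYP-D3(BJ)/def2-SVP in the gas phase. The blind forecast of 23.0 kcal/mol for the barrier in free energy (low modes after Grimme, 1 M) above the minimum at the reactant end of the path at ωB97M-V/def2-TZVP//B3LYP-D3(BJ)/def2-SVP in the gas phase lies 3.4 kcal/mol under the calculated value.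

The geometry of the shift is the next question, beginning on the carbon side of boron. The calculation has B1-C9 at 1.60 Å at the reactant end of the path, and the optimised saddle point has B1-C9 at 1.89 Å at the transition state. The forecast of 1.92 Å for B1-C9 is 0.03 Å longer than the calculated value and counts as a hit. The oxygen side of boron is the remaining question of geometry. Here the computed structures have B1-O3 at 1.38 Å at the product end of the path and B1-O3 at 1.60 Å at the transition state. The forecast of 1.82 Å for B1-O3 is 0.22 Å longer than the calculated value.

How far the bonds have travelled is a matter of electron counts between atoms, and here charges are IAO charges and bond orders are Wiberg bond orders in the IAO basis, at B3LYP-D3(BJ)/def2-SVP. Boron carries a charge of 0.49 e on B1 at the reactant end of the path, beside a charge of 0.56 e on B1 at the transition state. The methylene carbon carries a charge of -0.46 e on C9 at the reactant end of the path, beside a charge of -0.45 e on C9 at the transition state. The carbonyl oxygen carries a charge of -0.42 e on O3 at the reactant end of the path, beside a charge of -0.41 e on O3 at the transition state. The two bonds at boron show a bond order of 0.63 for B1-O3 and a bond order of 0.50 for B1-C9. The frame between them shows a bond order of 1.31 for C9-C2 and a bond order of 1.30 for C2-O3. B1-O3 has covered 59% of the way to its product bond order, and B1-C9 has covered 46% of the way to its product bond order. On average the two forming and breaking bonds stand at 52% of their change in bond order. The blind forecast that the transition state would be early does not hold: this is a central transition state.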